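`CN(O)[C:3]12O[CH:1]1[CH:7]=[N:2]2`

Student: If a paper quotes a barrier for this ring opening, how much does that number depend on the level it was obtained at?

Tutor: Start with the bonds, and the energies will come when we need them. One bond breaks: C3-C1 is lost. The drawn structures show three further changes. C1-C7 rises to a double bond, C7-N2 drops to a single bond, and C3-N2 rises to a double bond. The whole step is `CN(O)[C:3]12O[CH:1]1[CH:7]=[N:2]2>>CN(O)[c:3]1o[cH:1][cH:7][n:2]1`.

Look at the reactant, `CN(O)[C:3]12O[CH:1]1[CH:7]=[N:2]2`. C3 carries the amino group that bears a methyl and a hydroxyl group, and C3 is also bonded to the ring oxygen, to C1 and to N2. The oxygen bridges C3 and C1, so these three atoms make a three-membered ring. C3, C1, C7 and N2 make a four-membered ring, and the two rings share the bond C3-C1. When that shared bond is lost, the atoms that remain linked are C3, the oxygen, C1, C7 and N2, so the product `CN(O)[c:3]1o[cH:1][cH:7][n:2]1` has a single five-membered ring. At the saddle point the reacting atoms C3 and C1 form a ring of three atoms with the spectator oxygen, while the bonds that change make up the four-membered ring.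

Now to your question. The saddle point and the minima on both sides of it were optimised once, and each further level is a single point on those geometries. For the convention, the level is B3LYP-D3(BJ)/def2-SVP in the gas phase and the energies are given in electronic energy, unless something else is named; a barrier is counted from the minimum at the reactant end of the path.

Two things are open. What does leaving out the dispersion term do to the barrier? And what does going to each of the two other levels do to it?

On the dispersion term, at B3LYP-D3(BJ)/def2-SVP, in electronic energy, the D3(BJ) dispersion term moves the barrier, counted from the minimum at the reactant end of the path, by 0.0 kcal/mol, which counts as about the same.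

Next comes a different level with a different basis set. In electronic energy in the gas phase, the change from B3LYP-D3(BJ)/def2-SVP to M06-2X/def2-TZVP//B3LYP-D3(BJ)/def2-SVP raises the barrier, counted from the minimum at the reactant end of the path, by 3.1 kcal/mol.

The remaining level is treated in the same way. In electronic energy in the gas phase, the change from B3LYP-D3(BJ)/def2-SVP to ωB97M-V/def2-TZVP//B3LYP-D3(BJ)/def2-SVP raises the barrier, counted from the minimum at the reactant end of the path, by 3.4 kcal/mol.

With the shifts in hand, how high is the barrier itself at each level? In the same order of levels, on the geometries optimised at B3LYP-D3(BJ)/def2-SVP, the saddle point's and those of the minima on both sides, the barrier in electronic energy above the minimum at the reactant end of the path in the gas phase comes to 10.8 kcal/mol at B3LYP-D3(BJ)/def2-SVP, 10.8 kcal/mol at B3LYP/def2-SVP, 13.9 kcal/mol at M06-2X/def2-TZVP and 14.3 kcal/mol at ωB97M-V/def2-TZVP.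

You can ask the same about the energy between the two ends of the path. How does the reaction energy come out? The geometry's own level yields a -75.4 kcal/mol reaction energy in electronic energy between the minima at the two ends of the path at B3LYP-D3(BJ)/def2-SVP in the gas phase. With the dispersion term left out, the step has a -75.4 kcal/mol reaction energy in electronic energy between the minima at the two ends of the path at B3LYP/def2-SVP//B3LYP-D3(BJ)/def2-SVP in the gas phase. The next single point returns a -70.7 kcal/mol reaction energy in electronic energy between the minima at the two ends of the path at M06-2X/def2-TZVP//B3LYP-D3(BJ)/def2-SVP in the gas phase. The final single point assigns the step a -69.1 kcal/mol reaction energy in electronic energy between the minima at the two ends of the path at ωB97M-V/def2-TZVP//B3LYP-D3(BJ)/def2-SVP in the gas phase.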